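Student: If a paper quotes a barrier for this cycloaddition, how far does that number depend on the level it was taken at?

Let us start with the structures. The diene `F[C:5]([CH:4]=[CH2:1])=[CH2:3]` has four carbons in a row, C1, C4, C5 and C3, with methylene groups at both ends, C1 and C3. A fluorine sits on C5, next to C3, while C4 carries only hydrogen. The partner `O=C1C=C(F)C(=O)[CH:7]=[CH:9]1` is a six-membered ring with two carbonyl groups and two carbon-carbon double bonds. One of these bears a fluorine; the other, C7-C9, bears only hydrogens, and each of its carbons stands next to a carbonyl carbon. The carbonyl group beside C7 is also the one beside the fluorinated ring carbon.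

In the product `O=C1C=C(F)C(=O)[C@@H:7]2[CH2:1][CH:4]=[C:5](F)[CH2:3][C@H:9]12` two new bonds are drawn: C1-C7 forms and C3-C9 forms. C1-C4 drops to a single bond, C5-C3 drops to a single bond, C7-C9 drops to a single bond, and C4-C5 rises to a double bond. At the saddle point the reacting atoms form a ring of six atoms, and its shape is endo. The saddle point and the minima on both sides were optimised at B3LYP-D3(BJ)/def2-SVP; every other level is a single point on those structures.

How high is the barrier at the geometry's own level? A word on conventions comes before any energy: unless something else is named, an energy here is an electronic energy at B3LYP-D3(BJ)/def2-SVP in the gas phase, and a barrier is counted from the separated molecules. The optimisation level yields a barrier of 7.8 kcal/mol in electronic energy above the separated molecules at B3LYP-D3(BJ)/def2-SVP in the gas phase, and the step comes with a reaction energy of -43.6 kcal/mol in electronic energy between the separate, relaxed molecules of the two sides at B3LYP-D3(BJ)/def2-SVP in the gas phase.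

What do the other levels give on these same structures? Take the two with the name M06-2X in turn. One single point returns a barrier of 10.6 kcal/mol in electronic energy above the separated molecules at M06-2X/6-31G(d)//B3LYP-D3(BJ)/def2-SVP in the gas phase. As for the shift, set against B3LYP-D3(BJ)/def2-SVP, M06-2X/6-31G(d)//B3LYP-D3(BJ)/def2-SVP raises the barrier, counted from the separated molecules, by 2.8 kcal/mol, both in electronic energy in the gas phase. With the other basis set the result is a barrier of 13.9 kcal/mol in electronic energy above the separated molecules at M06-2X/def2-TZVP//B3LYP-D3(BJ)/def2-SVP in the gas phase. Here set against B3LYP-D3(BJ)/def2-SVP, M06-2X/def2-TZVP//B3LYP-D3(BJ)/def2-SVP raises the barrier, counted from the separated molecules, by 6.0 kcal/mol, both in electronic energy in the gas phase.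

Next come the three remaining levels, basis set by basis set. The list opens with a barrier of 11.8 kcal/mol in electronic energy above the separated molecules at ωB97X-D/def2-SVP//B3LYP-D3(BJ)/def2-SVP in the gas phase. Then there is a barrier of 13.5 kcal/mol in electronic energy above the separated molecules at ωB97X-D/6-311+G(d,p)//B3LYP-D3(BJ)/def2-SVP in the gas phase. For this one, set against B3LYP-D3(BJ)/def2-SVP, ωB97X-D/6-311+G(d,p)//B3LYP-D3(BJ)/def2-SVP raises the barrier, counted from the separated molecules, by 5.7 kcal/mol, both in electronic energy in the gas phase. The list closes with a barrier of 15.5 kcal/mol in electronic energy above the separated molecules at ωB97X-D/def2-TZVP//B3LYP-D3(BJ)/def2-SVP in the gas phase. And its shift: set against B3LYP-D3(BJ)/def2-SVP, ωB97X-D/def2-TZVP//B3LYP-D3(BJ)/def2-SVP raises the barrier, counted from the separated molecules, by 7.7 kcal/mol, both in electronic energy in the gas phase.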